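Let us begin with what stands on the board: `COc1ccco1` and `O=Cc1ccccc1Cl`, joined with their labels in `CO[c:4]1o[cH:7][cH:9][cH:8]1.Clc1ccccc1[CH:5]=[O:2]>>CO[C@:4]12O[C@H:7]([CH:9]=[CH:8]1)[C@H:5](c1ccccc1Cl)[O:2]2`. The methoxy group sits on C4 of the furan, and C7, on the other side of the ring oxygen, carries hydrogen. In the aldehyde, C5 carries the 2-chlorophenyl group and is double-bonded to O2. Two bonds form, C7-C5 and C4-O2. In the product, `CO[C@@:4]12[CH:8]=[CH:9][C@@H:7](O1)[C@H:5](c1ccccc1Cl)[O:2]2`, C9-C8 rises to a double bond, C7-C9 and C8-C4 drop to single bonds, and C5-O2 drops to a single bond.

Now we make our one change. The second member has `[O:2]=[CH:5]C1CCC1` as its aldehyde, with the furan as drawn. The cyclobutyl group stands on C5 in place of the 2-chlorophenyl group. That puts the change directly on a reacting atom, one that takes part in the new bond C7-C5.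

The forecaster reasoned that the electron demand would run from the furan toward the aldehyde. It expected anything making the carbonyl more electrophilic to lower the barrier. The forecaster thought the 2-chlorophenyl group would draw electron density from the carbonyl and would lower the empty orbital taking up electrons from the furan. The cyclobutyl group should donate mildly and leave the carbonyl less electrophilic. Conjugation in the free aryl aldehyde and the ortho chlorine should take back a small part of that gain. Dispersion contact with the flat aryl ring should add a small benefit. It concluded that the 2-chlorophenyl member would have the lower barrier, and it guessed the size of the gap from that weighing.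

Unless the sentence names something else, read every energy as electronic energy at ωB97M-V/def2-TZVP on geometries from B3LYP-D3(BJ)/def2-SVP in the gas phase and every barrier as measured from the separated molecules. Concerning the ordering of the two members, the blind forecast that the 2-chlorophenyl member would have the lower barrier holds: the barrier in electronic energy above the separated molecules at ωB97M-V/def2-TZVP//B3LYP-D3(BJ)/def2-SVP in the gas phase for the cyclobutyl member, 14.9 kcal/mol, is higher than that for the 2-chlorophenyl member, 12.2 kcal/mol. The blind forecast of 3.0 kcal/mol for the gap by which the 2-chlorophenyl member would lie below the other, both barriers taken in electronic energy above the separated molecules at ωB97M-V/def2-TZVP//B3LYP-D3(BJ)/def2-SVP in the gas phase, came out 0.3 kcal/mol too large, which counts as a hit. Set side by side in the calculation, the barrier in electronic energy above the separated molecules at ωB97M-V/def2-TZVP//B3LYP-D3(BJ)/def2-SVP in the gas phase of the cyclobutyl member lies 2.7 kcal/mol above that of the 2-chlorophenyl member.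

We turn to the two transition states, both endo. The bond to ask about is C7-C5, at the atom carrying the changed group, then C4-O2. Bond orders are Wiberg bond orders in the IAO basis, at B3LYP-D3(BJ)/def2-SVP. At the transition state of the 2-chlorophenyl member, C4-O2 is less advanced than C7-C5. At the transition state of the cyclobutyl member, C7-C5 is further along than C4-O2. The two members are about the same in the C7-C5 distance, the C4-O2 distance, the mean share of their change in bond order that the two forming bonds have made and the synchronicity, all at the transition state. The transition state is central in both members.

Where does the step end? The reaction energy in electronic energy between the separate, relaxed molecules of the two sides at ωB97M-V/def2-TZVP//B3LYP-D3(BJ)/def2-SVP in the gas phase for the 2-chlorophenyl member, -6.5 kcal/mol, and that for the cyclobutyl member, -6.1 kcal/mol, are about the same.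

Last on the board stands the pair of barriers from the geometry's own level: the barrier in electronic energy above the separated molecules at B3LYP-D3(BJ)/def2-SVP in the gas phase for the 2-chlorophenyl member, 10.9 kcal/mol, is lower than that for the cyclobutyl member, 12.9 kcal/mol.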